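`C1CC1[N+:4](=[CH2:3])[O-:9].FC(F)(F)[C:6]#[CH:2]`

What changes in this ring closure when the group on N4 is swapped, and what goes along with the barrier?

Good question; let us start at that one position. The group on N4 is the only thing that varies, and five groups are tried there: cyclopropyl in `C=[N+]([O-])C1CC1`, ethyl in `C=[N+]([O-])CC`, allyl in `C=CC[N+](=C)[O-]`, (methoxycarbonyl)methyl in `C=[N+]([O-])CC(=O)OC` and phenyl in `C=[N+]([O-])c1ccccc1`. Every one of them meets the same partner, `[CH:2]#[C:6]C(F)(F)F`, which carries a trifluoromethyl group on C6 and a hydrogen on C2.

Now look at what all five share, taking the cyclopropyl member as the example: `C1CC1[N+:4](=[CH2:3])[O-:9].FC(F)(F)[C:6]#[CH:2]>>FC(F)(F)[C:6]1=[CH:2][CH2:3][N:4](C2CC2)[O:9]1`. Two bonds form, C3-C2 and O9-C6, and none breaks. The methylene end C3 joins C2, the oxygen O9 joins C6, C2-C6 goes from a triple to a double bond, and C3-N4 drops to a single bond. At the transition state the reacting atoms C3, C2, C6, O9 and N4 form a ring of five atoms, in every member alike. The product of the example is `FC(F)(F)C1=CCN(C2CC2)O1`.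

Where does the difference sit? Right on N4, itself one of the reacting atoms, though the group takes no part in either new bond as drawn. The atom attached to N4 is carbon in all five, and that carbon sorts them. In the cyclopropyl member it belongs to a ring of three carbons, and in the phenyl member to a ring of six. In the ethyl, allyl and (methoxycarbonyl)methyl members it is a methylene, joined in the ethyl member to a methyl group and in the other two to a carbon that bears a double bond.

Two things stand open. How high is the barrier for each group, and which other quantity changes from member to member along with it? Take the height. Energies are given in electronic energy at ωB97M-V/def2-TZVP//B3LYP-D3(BJ)/def2-SVP in the gas phase, unless something else is named, and a barrier is counted from the separated molecules. Begin with the cyclopropyl and ethyl members: the barrier in electronic energy above the separated molecules at ωB97M-V/def2-TZVP//B3LYP-D3(BJ)/def2-SVP in the gas phase for the cyclopropyl member, 8.9 kcal/mol, and that for the ethyl member, 8.6 kcal/mol, are about the same. The allyl and (methoxycarbonyl)methyl members, each with its double bond next to the methylene, come next: the barrier in electronic energy above the separated molecules at ωB97M-V/def2-TZVP//B3LYP-D3(BJ)/def2-SVP in the gas phase for the allyl member, 7.6 kcal/mol, and that for the (methoxycarbonyl)methyl member, 6.7 kcal/mol, are about the same. As for the phenyl member, the lowest barrier in electronic energy above the separated molecules at ωB97M-V/def2-TZVP//B3LYP-D3(BJ)/def2-SVP in the gas phase in the series is 5.5 kcal/mol, for the phenyl member. The calculation finds a range of 3.4 kcal/mol between the lowest and the highest value of the barrier in electronic energy above the separated molecules at ωB97M-V/def2-TZVP//B3LYP-D3(BJ)/def2-SVP in the gas phase in the series.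

The first quantity to try is the reaction energy. In rising order of the reaction energy in electronic energy between the separate, relaxed molecules of the two sides at ωB97M-V/def2-TZVP//B3LYP-D3(BJ)/def2-SVP in the gas phase: the (methoxycarbonyl)methyl member, -57.9 kcal/mol, and the phenyl member, -57.9 kcal/mol, about the same; the allyl member, -56.2 kcal/mol, and the cyclopropyl member, -55.6 kcal/mol, about the same; the ethyl member, -54.2 kcal/mol. Does the reaction energy go along with the barrier here? Among the five members, in every pair that differs in both, the lower barrier in electronic energy above the separated molecules at ωB97M-V/def2-TZVP//B3LYP-D3(BJ)/def2-SVP in the gas phase goes with the lower reaction energy between the separate, relaxed molecules of the two sides; in two further pairs the barrier differs though the reaction energy does not.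

Now the transition states themselves. By bond order is meant the Wiberg bond order in the IAO basis, at B3LYP-D3(BJ)/def2-SVP. How far have the two new bonds come at that point? The transition state is early in all five members. C3-C2 has made 34% of its change in bond order at the transition state of the cyclopropyl member, and O9-C6 has made 26% of its change in bond order. C3-C2 has made 29% of its change in bond order at the transition state of the phenyl member, and O9-C6 has made 24% of its change in bond order.

One quantity remains, the distance across C3-C2. The optimised structures have C3-C2 measuring 2.18 Å at the transition state of the cyclopropyl member, C3-C2 measuring 2.21 Å at the transition state of the ethyl member and C3-C2 measuring 2.24 Å at the transition state of the allyl member. The two remaining structures have C3-C2 measuring 2.24 Å at the transition state of the (methoxycarbonyl)methyl member and C3-C2 measuring 2.25 Å at the transition state of the phenyl member. Does the C3-C2 distance go along with the barrier here? Among the five members, in every pair that differs in both, the lower barrier in electronic energy above the separated molecules at ωB97M-V/def2-TZVP//B3LYP-D3(BJ)/def2-SVP in the gas phase goes with the longer C3-C2 distance at the transition state; in three further pairs the barrier differs though that distance does not.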